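`FC(F)(F)[C:7](=[CH2:5])[CH-:9][N+:6]#[C:4]c1ccco1`

How far has the new bond between C4 and C5 come by the time this molecule reaches its saddle point?

The step is `FC(F)(F)[C:7](=[CH2:5])[CH-:9][N+:6]#[C:4]c1ccco1>>FC(F)(F)[C:7]1=[CH:9][N:6]=[C:4](c2ccco2)[CH2:5]1`. The step drawn here, read from left to right, is a 1,5-electrocyclisation of a C-vinyl nitrile ylide.

On the left, C4 carries the furan ring and is triple-bonded to the positively charged nitrogen N6. N6 is joined to the negatively charged carbon C9, and C9 to C7, which bears the trifluoromethyl group and a double bond to the methylene end C5. The product `FC(F)(F)[C:7]1=[CH:9][N:6]=[C:4](c2ccco2)[CH2:5]1` holds a five-membered ring. The one new bond is C4-C5, which forms between the carbon bearing the furan ring and the methylene end. In the same step, C7-C5 drops to a single bond and C9-C7 rises to a double bond, while C4-N6 is drawn triple on the left and double on the right.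

How much of this has happened at the saddle point? Does either end of the new bond take on charge? How high is the climb, and where does the step end?

Bond orders are Wiberg bond orders in the IAO basis and charges are IAO charges, at B3LYP-D3(BJ)/def2-SVP. The optimised transition state has C4-C5 measuring 2.44 Å at the transition state, against C4-C5 measuring 1.51 Å at the product end of the path. The closing bond shows a bond order of 0.32 for C4-C5 at the transition state, and C4-C5 stands at 25% of its change in bond order. The other bonds of the chain show a bond order of 1.31 for C9-C7, a bond order of 1.54 for C7-C5 and a bond order of 1.80 for C4-N6. The saddle point is early, and the path has a single stage.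

At the furan end of the new bond, the calculation places C4 with a charge of -0.04 e at the reactant end of the path and C4 with a charge of 0.03 e at the transition state. The methylene end has C5 with a charge of -0.29 e at the reactant end of the path and C5 with a charge of -0.31 e at the transition state.

That leaves the height of the climb. Here the level is ωB97M-V/def2-TZVP//B3LYP-D3(BJ)/def2-SVP in the gas phase, energies are told in electronic energy with zero-point energy and a barrier is measured from the minimum at the reactant end of the path, save where something else is named. The calculation gives a 9.0 kcal/mol barrier at ωB97M-V/def2-TZVP//B3LYP-D3(BJ)/def2-SVP in the gas phase, in electronic energy with zero-point energy, above the minimum at the reactant end of the path. Does a continuum solvent move that number? At B3LYP-D3(BJ)/def2-SVP, in electronic energy, the SMD (solvation model based on density) continuum model of acetonitrile in place of the gas phase moves the barrier, counted from the reactant at its lowest located minimum, by 0.3 kcal/mol: the two values count as about the same. The closed ring stands at the end of the path, with a reaction energy of -49.6 kcal/mol at ωB97M-V/def2-TZVP//B3LYP-D3(BJ)/def2-SVP in the gas phase, in electronic energy with zero-point energy, between the minima at the two ends of the path.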